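The bonds to be made and broken in `C[C@H:1]([OH:9])[CH2:5][CH:4]=O>>C[CH:1]=[CH2:5].O=[CH:4][OH:9]` are these: C4-O9 forms, C5-C4 breaks and C1-O9 breaks. A class here gathers steps in which the same bonds change; in this step a carbon-oxygen bond forms, a carbon-carbon bond breaks, a carbon-oxygen bond breaks and a carbon-carbon single bond becomes a double bond; its fellow members are steps that start from one molecule, from two public data sets, recomputed here. Membership goes by the changing bonds and by which of them share an atom, not by what else the molecule bears; the largest member has 10 non-hydrogen atoms.

What is the reactant? It is `C[C@H:1]([OH:9])[CH2:5][CH:4]=O`, an open chain of four carbons that ends in an aldehyde. C1 is a stereocentre as drawn and bears a methyl group, a hydrogen and the hydroxyl oxygen O9. C1 is joined to the methylene carbon C5, and C5 is joined to C4, the aldehyde carbon, which bears a hydrogen and a doubly bonded oxygen.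

What becomes of these atoms? C1-O9 breaks and C4-O9 forms, and with that the hydroxyl oxygen passes from C1 to the aldehyde carbon. C5-C4 breaks, and the chain parts between the methylene carbon and the aldehyde carbon. C1-C5 rises to a double bond. At the saddle point, C1, C5, C4 and O9 form a ring of four atoms.

What comes out? Two molecules do: propene, `[CH2:5]=[CH:1]C`, with C1 and C5 as its alkene carbons, and formic acid, `O=[CH:4][OH:9]`, in which C4 bears O9 as a hydroxyl group beside its carbonyl oxygen.

The geometries come from B3LYP-D3(BJ)/def2-SVP; the barriers, electronic energies in the gas phase, count from the minimum at the reactant end of the path.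

At B3LYP/def2-SVP this step's barrier is 59.5 kcal/mol, at B3LYP-D3(BJ)/def2-SVP 59.4 kcal/mol: a move by -0.1 kcal/mol. The 343 steps of its class computed alike show -0.1 kcal/mol in the median for that change, eight of ten between -0.8 kcal/mol and +0.4 kcal/mol: this step lies inside that span. The class's median move is small, -0.1 kcal/mol, so it is the allowance that counts; for a next step computed alike expect the barrier at B3LYP-D3(BJ)/def2-SVP within 0.7 kcal/mol of its barrier at B3LYP/def2-SVP plus the class's median: it held in eight of ten or more of these steps. This step's own barriers, 59.5 kcal/mol at B3LYP/def2-SVP and 59.4 kcal/mol at B3LYP-D3(BJ)/def2-SVP, differ by 0.1 kcal/mol; once the median is added the distance is 0.0 kcal/mol (the sum: 59.4 kcal/mol): within the allowance. This step is one of the 343 steps counted.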